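How do I read this step from its structures, and what margin do I keep on a further step of its class?

Start with what sits at the reacting atoms in `O=C1CC[N+:6](=[CH2:9])[N-:5]1.COC(=O)CC[C:1]#[CH:2]>>COC(=O)CC[C:1]1=[CH:2][N:5]2C(=O)CC[N:6]2[CH2:9]1`. The step drawn here, read from left to right, is a 1,3-dipolar cycloaddition of an azomethine imine to an alkyne.

The azomethine imine is a five-membered ring of N5, N6, two methylene carbons and a carbonyl carbon. N5 carries the formal negative charge and sits directly on the carbonyl carbon. N6 carries the formal positive charge; it is bonded to N5 and to a ring methylene, and it holds C9 outside the ring through a double bond. C9 is a terminal methylene carbon with two hydrogens. The alkyne is terminal, with C1 and C2 joined by a triple bond. C2 bears one hydrogen. C1 bears a chain of two methylene groups that ends in a methyl ester.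

Two bonds form. C9-C1 forms between the methylene carbon and the alkyne carbon that bears the chain. N5-C2 forms between the negatively charged nitrogen and the alkyne carbon that bears hydrogen. C9-N6 drops to a single bond, and C1-C2 drops to a double bond.

New in the product is a second five-membered ring of C1, C2, N5, N6 and C9, which shares both nitrogens with the original ring. C2 now bears N5 and its hydrogen, C1 bears C9 and the ester chain, and C9 is a methylene carbon linking N6 to C1. Both nitrogens are neutral as drawn.

The class here is one where two molecules meet at the saddle point; the barriers stand above the separated molecules, and B3LYP-D3(BJ)/def2-SVP supplied energies, geometries and harmonic frequencies, for ideal gases at 298.15 K, 1 atm each. To the electronic barrier are added the changes in zero-point energy and thermal enthalpy and the entropy term, which is minus the temperature times the change in entropy. A barrier of 20.2 kcal/mol in free energy stands beside this step's electronic barrier of 4.2 kcal/mol: the correction is +16.0 kcal/mol. Taken alone the entropy term amounts to +14.9 kcal/mol; joining two freely moving molecules into one unit at the saddle point trades translation and rotation for vibration. Over 392 counted steps of the class: a median correction of +13.9 kcal/mol, +12.7 kcal/mol to +15.4 kcal/mol for four in five; this step's correction lies over that range. With 13.9 kcal/mol added, the electronic barrier met the barrier in free energy within 1.5 kcal/mol in at least four of five counted steps; the same serves for a further step of the class. This step's own sum, 18.1 kcal/mol, misses the computed 20.2 kcal/mol by 2.1 kcal/mol: outside the margin.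

How often such an estimate holds was counted on some computed cases of the class; for further cases it may hold less often.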